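We begin at the reactant end of the path, with two separate molecules on the board and every drawn bond as it stands in them. Here is the whole step as we mean to follow it: `CC[CH:3]=[N+:7]=[N-:2].CC[CH:8]=[S:4]>>CC[C@@H:3]1[N:7]=[N:2][C@H:8](CC)[S:4]1`. We take the left-hand molecule, the diazo compound `CC[CH:3]=[N+:7]=[N-:2]`. Its chain ends in C3, which carries an ethyl group and one hydrogen and is double bonded to N7. N7 is the central nitrogen, with the formal positive charge, and N2 at the terminus bears the formal negative charge. The other molecule, `CC[CH:8]=[S:4]`, is the thiocarbonyl partner: C8 also carries an ethyl group and one hydrogen, and S4 is double bonded to it.

Now the right-hand side, `CC[C@@H:3]1[N:7]=[N:2][C@H:8](CC)[S:4]1`. We trace the ring around: C3 to N7, N7 to N2, N2 to C8, C8 to S4, S4 back to C3. That makes a ring of five atoms with no formal charge on any of them, and the two ethyl groups stand on C3 and C8, the two carbons flanking S4. Reading the two sides against each other, two bonds form: C3-S4 is a new bond, and N2-C8 is a new bond. C3-N7 drops to a single bond, and S4-C8 drops to a single bond.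

The step drawn here, read from left to right, is a 1,3-dipolar cycloaddition of a diazo compound to a thiocarbonyl group.

Two conventions go on the board. Energies are given in electronic energy at B3LYP-D3(BJ)/def2-SVP in the gas phase and a barrier is counted from the complex of the two partners, unless something else is named, and by bond order is meant the Wiberg bond order in the IAO basis.

Now we walk along the path with our eyes on C3 and S4, and on N2 and C8. Once 3% of the stretch of the path in which the bonds change lies behind, the electronic energy at B3LYP-D3(BJ)/def2-SVP in the gas phase has come to 1.3 kcal/mol above the complex of the two partners; C3-S4 measures 2.80 Å (bond order 0.10), N2-C8 measures 2.66 Å (0.10).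

Where does the transition state lie? 37% of the stretch of the path in which the bonds change lies before the transition state. Early or late is judged here by the bond orders: on average the two forming bonds have come 27% of their way at the transition state (early under 40%, late over 60%), which makes it early; the place on the way, in per cent of the stretch, is a second measure. The climb to that saddle point comes out as a barrier of 3.9 kcal/mol at B3LYP-D3(BJ)/def2-SVP in the gas phase, in electronic energy, above the complex of the two partners. Beside it we write a barrier of 4.6 kcal/mol at ωB97M-V/def2-TZVP//B3LYP-D3(BJ)/def2-SVP in the gas phase, in electronic energy, above the complex of the two partners.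

Now the two new bonds on the board, C3-S4 and N2-C8. Do they change together, or one after the other? Along the path C3-S4 and N2-C8 change together. At the transition state, C3-S4 and N2-C8 are about equally far along. Taking each bond on its own, C3-S4 is half changed at 54% of the stretch of the path in which the bonds change, and N2-C8 is half changed at 56% of that stretch. Along the path the bonds change in one stage.

We go on along the path and look again at the distance between C3 and S4, and between N2 and C8. Once 77% of the stretch of the path in which the bonds change lies behind, the electronic energy at B3LYP-D3(BJ)/def2-SVP in the gas phase has come to 10.3 kcal/mol below the complex of the two partners; C3-S4 measures 2.15 Å (bond order 0.76), N2-C8 measures 1.79 Å (0.76). The path goes on beyond the point at 77% of that stretch: the energy there is still 18.7 kcal/mol above the minimum at the product end of the path. For the whole step the calculation gives a reaction energy of -29.0 kcal/mol at B3LYP-D3(BJ)/def2-SVP in the gas phase, in electronic energy, between the minima at the two ends of the path. For steps of this kind the more reliable ωB97M-V/def2-TZVP puts the reaction energy about 8 kcal/mol lower than B3LYP-D3(BJ)/def2-SVP does, which would make it about -37 kcal/mol for this step.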